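The one bond to be made in `CC/[CH:7]=[CH:4]/[CH:1]=[CH:9]\[CH:8]=[C:3]=O>>CC[C@H:7]1[CH:4]=[CH:1][CH:9]=[CH:8][C:3]1=O` is C3-C7, and no bond breaks outright. Five other bonds change order along the chain: C4-C7, C9-C1 and C3-C8 each drop to a single bond, while C1-C4 and C8-C9 each rise to a double bond. Reading the reactant from the ethyl end, C7 carries the ethyl group and is double-bonded to C4, C4 is singly bonded to C1, C1 is double-bonded to C9, C9 is singly bonded to C8, and C8 is double-bonded to C3, which also holds the oxygen as the ketene end of the chain. The double bond between C1 and C9 is drawn with C4 and C8 on the same side, so the two ends of the chain, C7 and C3, lie on one side of that double bond. Written with curved arrows, the change takes three pairs of electrons: the pair of the double bond at C7 goes into the new link to C3, the pair between C3 and C8 moves over to stand between C8 and C9, and the pair between C1 and C9 moves over to stand between C1 and C4. C7 ends up with four single bonds, to the ethyl group, a hydrogen, C4 and C3, and it is drawn with a defined configuration. C3 keeps its double bond to oxygen and gains a second carbon neighbour, so the ketene carbon becomes a ketone carbon. The carbons C3, C7, C4, C1, C9 and C8 now form a six-membered ring, with the ketone at C3 and the ethyl group on the neighbouring C7. Reactant and product are neutral as drawn and contain the same atoms, so one open chain simply becomes one ring. What remains is the height of the barrier for this closure.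

Each number in a solvent rests on single points at the gas-phase geometries, in electronic energy at B3LYP-D3(BJ)/def2-SVP, and is set against the gas phase; the barrier is counted from the minimum at the reactant end of the path; up to 0.5 kcal/mol counts as about the same. The calculation gives this ring closure a barrier of 5.8 kcal/mol in the gas phase. The conductor-like model lowers the barrier by 0.2 kcal/mol in acetonitrile and lowers it by 0.1 kcal/mol in toluene: both count as about the same as in the gas phase. SMD lowers the barrier by 0.2 kcal/mol in acetonitrile and lowers it by 0.1 kcal/mol in toluene: both count as about the same as in the gas phase. The conductor-like model and SMD lie within 0.5 kcal/mol of each other in the barrier, for each solvent. The charges are IAO charges. The labelled atoms are the carbons C1, C3, C4, C7, C8 and C9 of the drawn chain: C3-C7 forms between them, C4-C7, C9-C1 and C3-C8 each drop to a single bond, and C1-C4 and C8-C9 each rise to a double bond. The labelled atoms bear 0.13 e less charge, whatever its sign, at the transition state than at the reactant end of the path. Of every 100 steps computed alike whose labelled atoms bear over 0.10 e less charge, signs aside, at the transition state, acetonitrile in the conductor-like model lowers the barrier in 31, leaves it about the same in 36 and raises it in 33: this step is one of the 36 with about the same barrier; in SMD acetonitrile leaves this step's barrier about the same.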